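`O=C1CC[N+:3](=[CH2:9])[N-:7]1.CC(C)(C)[C:8]#[CH:5]>>CC(C)(C)[C:8]1=[CH:5][N:7]2C(=O)CC[N:3]2[CH2:9]1`

`O=C1CC[N+:3](=[CH2:9])[N-:7]1.Fc1ccc([C:8]#[CH:5])cc1>>O=C1CC[N:3]2[CH2:9][C:8](c3ccc(F)cc3)=[CH:5][N:7]12`

The pair shown is made of two reactions of a single class: each time, from left to right as drawn, a 1,3-dipolar cycloaddition of an azomethine imine to an alkyne.

One group separates the two reactions: the tert-butyl member carries a tert-butyl group on C8 where the 4-fluorophenyl member carries a 4-fluorophenyl group. On the left-hand side of each reaction stand two molecules. One is common to both members: a five-membered ring of three carbons and two nitrogens, N3 and N7, with a carbonyl carbon bonded to N7. N3 bears the formal plus charge and a double bond to the methylene carbon C9 outside the ring; N7 bears the formal minus charge. The other molecule is a terminal alkyne, with the triple bond C8-C5, a hydrogen on C5 and the changed group on C8. On the right-hand side of each reaction stands one molecule. It has two bonds that the left-hand side lacks, C9-C8 and N7-C5. C9-N3 drops to a single bond. C8-C5 is a double bond there, where the left-hand side has a triple bond. The formal charges are gone. The new bonds close a second five-membered ring of N3, C9, C8, C5 and N7, which shares the bond between the two nitrogens with the original ring. The changed group stands directly on C8 on both sides, on an atom whose bonds change: on the left an alkyne carbon, on the right a ring carbon bonded to C9 and doubly bonded to C5. The fluorine of the 4-fluorophenyl member stands on the benzene ring carbon opposite the one bonded to C8.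

Which member has the lower, that is the more negative, reaction energy is said only for differences above 1.0 kcal/mol; a reaction energy is, for both members, the difference between the separate, relaxed molecules of the two sides, left-hand side subtracted from right-hand side; the four numbers rest on the structures optimised at B3LYP-D3(BJ)/def2-SVP; gas phase and electronic energy are common to the four reaction energies.

The tert-butyl member's reaction energy at B3LYP-D3(BJ)/def2-SVP amounts to -60.3 kcal/mol, the 4-fluorophenyl member's to -61.9 kcal/mol: the 4-fluorophenyl member is lower in reaction energy by 1.6 kcal/mol.

For the reaction energy at ωB97M-V/def2-TZVP the calculation returns -58.1 kcal/mol for the tert-butyl member and -59.0 kcal/mol for the 4-fluorophenyl member, 0.9 kcal/mol from each other: no lower member is named.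

The difference, the 4-fluorophenyl member's reaction energy less the tert-butyl member's, is itself a reaction energy: that of a formal exchange, the 4-fluorophenyl member's reaction run forwards and the tert-butyl member's run backwards.

The tert-butyl member's reaction energy shifts by +2.2 kcal/mol between B3LYP-D3(BJ)/def2-SVP and ωB97M-V/def2-TZVP; the 4-fluorophenyl member's shifts by +2.9 kcal/mol; that takes the difference from -1.6 kcal/mol to -0.9 kcal/mol: a change of 0.7 kcal/mol.

For this class the count runs over 263 pairs, which draw on 257 reactions: 0.5 kcal/mol is the median size of a difference's change, 1.8 kcal/mol that of a reaction energy's shift; in eight pairs out of ten the change is 0.9 kcal/mol or less; ranking is possible at B3LYP-D3(BJ)/def2-SVP for 197 pairs: at ωB97M-V/def2-TZVP the ranking comes out the same in 190, opposite in none, too close to call in 7; the pairs counted for the class include this pair.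

If a further pair from the class is to be judged, the difference at B3LYP-D3(BJ)/def2-SVP serves as the estimate at ωB97M-V/def2-TZVP, to within 0.9 kcal/mol eight times out of ten; the lower member stays the lower in 190 of 197 pairs that can be ranked; single reaction energies are shifted at least twice as much, 1.8 kcal/mol against 0.5 kcal/mol in the median; whether either level is right in itself, these counts do not say.

For this pair the rule is off by 0.7 kcal/mol, a miss within the 0.9 kcal/mol that covers eight pairs in ten; the ranking that can be given at B3LYP-D3(BJ)/def2-SVP, with the 4-fluorophenyl member lower, is too close to call at ωB97M-V/def2-TZVP.

How often such an estimate holds was counted on some computed cases of the class; for further cases it may hold less often.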